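Notes to self, forecast first and numbers second. The forecaster could see the structures, the bonds that change, the level and the medium, and it saw no computed number of any kind.

The drawing: `c12ccccc1ccc(n2)[CH2:5][C@@H:2](c1ccc(c(OC)c1)OC)[O:8][C:6](=[O:4])C>>c1c(OC)c(cc(c1)/[CH:2]=[CH:5]/c1nc2ccccc2cc1)OC.[C:6]([OH:4])(=[O:8])C`. Read left to right, the step is a loss of acetic acid from an acetate.

Reading the structures: C2 carries the acetate oxygen O8 and an aryl ring with two methoxy groups. C5 is its neighbour, a methylene carbon that bears H5 and a fused ring system containing a ring nitrogen. O4 is the carbonyl oxygen of the acetate, on C6. O4-H5 forms, C2-O8 breaks and C5-H5 breaks. Also, C2-C5 rises to a double bond, O8-C6 becomes double and C6-O4 falls to a single bond. In the products, O8 is the carbonyl oxygen of acetic acid and O4 bears the former H5.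

The forecaster pictured one concerted step with a polar transition state, close to an ion pair. It expected C2 to carry substantial cationic character. The forecaster reasoned that the benzylic position and above all the para methoxy group should stabilise positive charge at C2. That donor help should put the barrier below the one of a simple alkyl acetate. The forecaster judged that the quinolinyl group on C5 should help a little by making H5 more acidic. It expected that group's electron-withdrawing nature to oppose the cation slightly, for a small net benefit. The forecaster concluded with one barrier figure from these points. For the geometry, the forecaster expected advanced ionisation to stretch C2-O8 strongly. It expected only moderate elongation of C5-H5.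

Now the calculation. The source of the energies and geometries is OrbMol v2, which is a neural network potential. The potential imitates ωB97M-V with def2-TZVPD. A small network taught on like steps at the potential's target DFT level corrected each electronic energy. Numbers mean gas-phase electronic energy, counted from the minimum at the start of the path.

How high is the step? The computation finds a 42.2 kcal/mol barrier. The blind guess of 38.0 kcal/mol for the barrier lies 4.2 kcal/mol under the calculated value. The step also comes with a reaction energy of 0.4 kcal/mol, between the minima at either end, with the products still together as one complex. The path began from one initial conformer.

Next, the bonds at the saddle point. Wiberg bond orders come from GFN2-xTB. The new bond to hydrogen comes first in these notes: the transition state shows O4-H5 measuring 1.25 Å in the transition structure and an O4-H5 bond order of 0.40, and the product shows O4-H5 at 1.00 Å at the product end. Around the acetate carbon C6, the transition state has a C6-O4 bond order of 1.39 in the transition state and an O8-C6 bond order of 1.50. Between the two carbons of the new alkene, the transition state has a C2-C5 bond order of 1.27.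

Now C2-O8. The reactant has C2-O8 measuring 1.46 Å at the path's reactant end, and the transition state has C2-O8 measuring 1.95 Å at the saddle point and a C2-O8 bond order of 0.35. The forecast of 2.30 Å for C2-O8 is 0.35 Å longer than the calculated value.

Then C5-H5. The reactant has C5-H5 of length 1.09 Å at the start of the path, and the transition state has a C5-H5 distance of 1.36 Å in the transition structure and a C5-H5 bond order of 0.40. The forecast of 1.27 Å for C5-H5 is 0.09 Å shorter than the calculated value. Zero-point energy is not part of the electronic energies, and a hydrogen moves in this step. A hydrogen bond that is not drawn joins the former H5 to a ring nitrogen at the end.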